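Bonds to make and break in `[CH:2]#[N+:3][CH2-:1].CC/[CH:7]=[CH:6]/C=O>>CC[C@@H:7]1[CH2:1][N:3]=[CH:2][C@H:6]1C=O`: C2-C6 and C1-C7 form, and the C6-C7 double bond drops to a single bond. The step drawn here, read from left to right, is a 1,3-dipolar cycloaddition of a nitrile ylide to an alkene. Nothing breaks outright: every pair of atoms bonded on the left is still bonded on the right.

The ylide is `[CH:2]#[N+:3][CH2-:1]`, a chain of three heavy atoms. C2 is one terminal carbon: it carries one hydrogen and is joined to N3 by a triple bond. N3 stands in the middle, carries the formal plus charge and bears no hydrogen. C1 is the other terminal carbon, a methylene end with two hydrogens and the formal minus charge, joined to N3 by a single bond.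

The alkene partner is `CC/[CH:7]=[CH:6]/C=O`. Its double bond runs between C6 and C7, and each of these carbons carries one hydrogen. C7 bears an ethyl group, C6 bears a formyl group, and as drawn the two groups stand trans across the double bond. The atoms of both groups carry no labels, and neither group changes as drawn.

The labels pair the ends off: C2, the end with one hydrogen, joins C6, the carbon with the formyl group, and the methylene carbon C1 joins C7, the carbon with the ethyl group. C1 and C2 both sit on N3 and C6 is bonded to C7, so a ring closes. The product `CC[C@@H:7]1[CH2:1][N:3]=[CH:2][C@H:6]1C=O` is neutral and has a new five-membered ring of C1, N3, C2, C6 and C7, with a double bond between N3 and C2, and with C6 and C7 as stereocentres.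

Barriers from the separated molecules, in electronic energy, in the gas phase, on geometries optimised at B3LYP-D3(BJ)/def2-SVP. Between B3LYP/def2-SVP and B3LYP-D3(BJ)/def2-SVP this step's barrier moves by -6.5 kcal/mol: from 9.3 kcal/mol to 2.8 kcal/mol. For that change the class's median is -7.1 kcal/mol over 104 steps computed alike; eight of ten lie between -8.1 kcal/mol and -6.3 kcal/mol; this step lies inside that span. A next step of this class computed alike: its barrier at B3LYP/def2-SVP plus the class's median, give or take 1.0 kcal/mol, is what to expect at B3LYP-D3(BJ)/def2-SVP: it held in eight of ten or more of these steps. For this step the sum is 2.2 kcal/mol and the barrier at B3LYP-D3(BJ)/def2-SVP 2.8 kcal/mol: 0.6 kcal/mol apart, within the allowance; with nothing added the two barriers lie 6.5 kcal/mol apart; this step is one of the 104 steps counted.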